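Good morning, everyone. Take the step `C[B@H-:4](CC#N)[N+:1](C)=[CH2:5]>>C[B:4](CC#N)[N:1](C)[CH3:5]` and read the bonds off it: H4-C5 has to form and B4-H4 has to break. One bond forms, one bond breaks, and H4 is the atom that changes partners. Now look at what surrounds those atoms. B4 carries a methyl group, a methylene that bears the cyano group, and H4, and it is bonded to N1. N1 carries a methyl group and is joined to C5 by a double bond. You can read formal charges off the drawing as well: negative on B4, positive on N1. On the right-hand side both charges are gone, C5 has become a methyl group on N1, and C5-N1 drops to a single bond.

The step drawn here, read from left to right, is a hydride shift from boron to carbon in the Lewis adduct of a borane and an imine. The step starts from the Lewis adduct of the borane and the imine, and the B-N bond stays; the saddle point and the path are computed here for that adduct alone, in the gas phase.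

So what do you want to know? How high is the climb to the saddle point? From which point do you count it? And what becomes of the number when you change the level of theory?

The setting, unless another is named: electronic energy, ωB97M-V/def2-TZVP//B3LYP-D3(BJ)/def2-SVP, the gas phase, with a barrier measured from the reactant at its lowest located minimum. With that settled, the climb comes out as a barrier of 30.8 kcal/mol above the reactant at its lowest located minimum, in electronic energy at ωB97M-V/def2-TZVP//B3LYP-D3(BJ)/def2-SVP in the gas phase.

Where else can a count start? You have a second place to start from: the end of the path itself. Counted from there, the saddle point stands at a barrier of 30.7 kcal/mol above the minimum at the reactant end of the path, in electronic energy at ωB97M-V/def2-TZVP//B3LYP-D3(BJ)/def2-SVP in the gas phase. You are looking at one saddle point here, and each number names its own starting point.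

Now the third question. Leave every structure as it is and change only the method behind the energy: what do you get? With the saddle point and the minima on both sides kept as optimised at B3LYP-D3(BJ)/def2-SVP, the barrier in electronic energy above the reactant at its lowest located minimum in the gas phase comes to 31.6 kcal/mol at B3LYP-D3(BJ)/def2-SVP, 32.1 kcal/mol at B3LYP-D3(BJ)/def2-TZVP, 29.5 kcal/mol at PBE0-D3(BJ)/def2-TZVP, 31.0 kcal/mol at ωB97X-D/def2-SVP and 30.8 kcal/mol at ωB97M-V/def2-TZVP. How does each compare with the level of the geometries? Take them one at a time. From B3LYP-D3(BJ)/def2-SVP to B3LYP-D3(BJ)/def2-TZVP//B3LYP-D3(BJ)/def2-SVP the barrier, counted from the reactant at its lowest located minimum, moves by 0.5 kcal/mol: the two values count as about the same; both barriers are in electronic energy in the gas phase. For the second comparison, from B3LYP-D3(BJ)/def2-SVP to ωB97X-D/def2-SVP//B3LYP-D3(BJ)/def2-SVP the barrier, counted from the reactant at its lowest located minimum, moves by 0.6 kcal/mol: the two values count as about the same; both barriers are in electronic energy in the gas phase. For the third, from B3LYP-D3(BJ)/def2-SVP to PBE0-D3(BJ)/def2-TZVP//B3LYP-D3(BJ)/def2-SVP the barrier, counted from the reactant at its lowest located minimum, falls by 2.1 kcal/mol; both barriers are in electronic energy in the gas phase.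

Where does the step lead? It leads to `C[B:4](CC#N)[N:1](C)[CH3:5]`, with the former H4 now bonded to C5. The calculation gives a reaction energy of -28.3 kcal/mol between the minima at the two ends of the path, in electronic energy at B3LYP-D3(BJ)/def2-SVP in the gas phase. The step also has a reaction energy of -27.7 kcal/mol between the minima at the two ends of the path, in electronic energy at ωB97M-V/def2-TZVP//B3LYP-D3(BJ)/def2-SVP in the gas phase.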